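In the azide `COC[N:8]=[N+:6]=[N-:5]`, N8 carries a methoxymethyl group, N6 stands in the middle of the three nitrogens, and N5 is the terminal nitrogen. In the alkene `COC(=O)O[CH:3]=[C:2](C)C`, the carbon-carbon double bond joins C3 and C2: C3 carries one hydrogen and the oxygen of a methyl carbonate group, while C2 carries two methyl groups. Written out as one step, the reaction is `COC[N:8]=[N+:6]=[N-:5].COC(=O)O[CH:3]=[C:2](C)C>>COC[N:8]1[N:6]=[N:5][C:2](C)(C)[C@@H:3]1OC(=O)OC`.

The step drawn here, read from left to right, is a 1,3-dipolar cycloaddition of an azide to an alkene.

The product as drawn, `COC[N:8]1[N:6]=[N:5][C:2](C)(C)[C@@H:3]1OC(=O)OC`, holds a ring of five atoms. Two bonds form. N8-C3 links the nitrogen carrying the methoxymethyl group to the carbon carrying the carbonate oxygen, and N5-C2 links the terminal nitrogen to the carbon carrying the two methyl groups. As drawn, N8-N6 drops to a single bond, and C3-C2 drops to a single bond as well. N6 takes no new bond and stands between N8 and N5 in the ring. C3 ends up carrying hydrogen, the carbonate oxygen, N8 and C2. The drawing gives the two ends of the step and leaves open how high the path climbs and where along it the transition state stands.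

For these matters the discussion turns to the calculation, and what follows is electronic energy at B3LYP-D3(BJ)/def2-SVP in the gas phase, with each barrier counted from the complex of the two partners, wherever nothing else is named. By bond order is meant the Wiberg bond order in the IAO basis. Along the path the bonds change in one stage.

The atoms to look at are N8 and C3 on one side, N5 and C2 on the other: the point at 4% of the stretch of the path in which the bonds change has an electronic energy at B3LYP-D3(BJ)/def2-SVP in the gas phase of 11.8 kcal/mol above the complex of the two partners, with 2.47 Å for N8-C3 (bond order 0.07), 2.53 Å for N5-C2 (0.06).

Where does the transition state lie? The transition state lies at 41% of the stretch of the path in which the bonds change.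

How high does the path climb there? The calculation gives a 20.0 kcal/mol barrier in electronic energy above the complex of the two partners at B3LYP-D3(BJ)/def2-SVP in the gas phase. Beside it stands a 24.7 kcal/mol barrier in electronic energy above the complex of the two partners at ωB97M-V/def2-TZVP//B3LYP-D3(BJ)/def2-SVP in the gas phase.

How far have the two forming bonds come at the transition state? At the transition state the two forming bonds stand, on average, at 34% of their change in bond order; under 40% counts as early and over 60% as late, so it is early; the per cent of the stretch measures something else, the place on the way.

Attention then returns to N8, C3, N5 and C2: the point at 73% of the stretch of the path in which the bonds change has an electronic energy at B3LYP-D3(BJ)/def2-SVP in the gas phase of 7.6 kcal/mol above the complex of the two partners, with 1.87 Å for N8-C3 (bond order 0.67), 1.72 Å for N5-C2 (0.78).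

At 73% of that stretch the path is not yet at its end: the energy there lies 31.6 kcal/mol above the minimum at the product end of the path. For the step as a whole, the calculation finds a reaction energy of -24.0 kcal/mol in electronic energy between the minima at the two ends of the path at B3LYP-D3(BJ)/def2-SVP in the gas phase.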